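I begin with the drawn structures: `c1(OC[CH:2]=[CH2:8])[c:5]c([C@@H]2CC(C[C@@H](C32C(OC(C)(C)OC3=O)=O)c2ccccc2OC)=O)ccc1OC>>c1cc(c(OC)cc1)[C@H]1CC(=O)C[C@H](C21C(OC(C)(C)OC2=O)=O)c1[c:5]2[CH2:8][CH:2]COc2c(cc1)OC`. C5 is the bare ring carbon of the aryl radical. It sits between the ring carbon carrying the allyl ether oxygen and the ring carbon carrying the ketone ring. C8 is the terminal methylene of the allyl group. C2 is its inner carbon, bonded to the methylene on oxygen.

In kind, the step is a closure of a six-membered ring by an aryl radical onto an allyl group.

Now I count the changes. C8-C5 forms. C8-C2 drops to a single bond. The product carries its odd electron on C2, and its new ring holds the ether oxygen.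

What should this cost? From the structures one would expect an aryl radical to be very reactive. The forecaster reasoned that trading an alkene pi bond for a carbon-carbon sigma bond would release much energy, so the transition state should be early, with a long forming bond. Attack at the unsubstituted terminal carbon should be easy. The forecaster argued that the tether must twist to bring C8 up to C5, and that this would add to the barrier. Freezing the allyl chain should cost some free energy as well.

I turn to the geometries. The reactant has C8-C2 of length 1.32 Å at the start of the path. The saddle point shows C8-C5 at 2.30 Å at the saddle, alongside a C8-C2 distance of 1.35 Å at the saddle point. For the forming bond, the forecast of 2.28 Å for C8-C5 lay 0.02 Å too short. In the product I read a C8-C5 distance of 1.52 Å at the path's product end and a C8-C2 distance of 1.49 Å at the product end of the path.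

What is the barrier? I fix the terms before I answer. Counting starts at the minimum on the reactant side, in gas-phase free energy (298 K and 1 atm, low modes after Grimme). OrbMol v2 (a neural network potential) gave geometries and energies. The computation shows a barrier that comes to 10.2 kcal/mol. The blind forecast of 9.5 kcal/mol for the barrier came out 0.7 kcal/mol too low. A single starting conformer underlies the barrier.

Where does the step finish? I write down a reaction energy that comes to -27.0 kcal/mol between the minima at either end. The potential approximates ωB97M-V with def2-TZVPD.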